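Which bonds have to be made and broken in `CC(=O)/[C:4](=[CH:7]/[CH:9]=[CH2:1])[CH:5]=[CH2:8]>>CC(=O)[C:4]1=[CH:5][CH2:8][CH2:1][CH:9]=[CH:7]1`? One bond has to be made, C1-C8, and that is the only new connection between atoms. What has to be broken outright? Nothing: every pair of atoms joined in the open chain stays joined in the ring.

The rest is a change of bond order along the chain, so read the chain atom by atom. C1 is a methylene end, double-bonded to C9. C9 is single-bonded to C7, C7 is double-bonded to C4, C4 is single-bonded to C5, and C5 is double-bonded to C8, the other methylene end. You have six carbons in a row, with three double bonds and two single bonds in alternation. Where is the substituent? C4 carries the acetyl group, and it is the only chain atom with a substituent other than hydrogen.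

Now take the chain pair by pair, the way you draw curved arrows. C5-C8 drops to a single bond, and C1-C8 forms. C1-C9 drops to a single bond, and C9-C7 rises to a double bond. C7-C4 drops to a single bond, and C4-C5 rises to a double bond.

What do you get? The six carbons close into a six-membered ring, in the order C4, C5, C8, C1, C9, C7 and back to C4. C8 and C1 carry two hydrogens each in both drawings, and in the ring they are the two methylene groups, side by side. The two double bonds of the ring are C4-C5 and C9-C7, linked through the single bond C7-C4. The acetyl group stays on C4, and its carbon-oxygen double bond stands unchanged in both drawings.

How much energy does it take to reach the saddle point between these two structures? Energies are electronic, at B3LYP-D3(BJ)/def2-SVP; the barrier is counted from the minimum at the reactant end of the path; each number in a solvent rests on single points at the gas-phase geometries and is set against the gas phase; 0.5 kcal/mol or less counts as about the same. For this ring closure the calculation gives a barrier of 18.8 kcal/mol in the gas phase. In acetonitrile the conductor-like model lowers the barrier by 0.3 kcal/mol and SMD lowers it by 0.8 kcal/mol: the first counts as about the same as in the gas phase. In toluene the conductor-like model lowers the barrier by 0.2 kcal/mol and SMD lowers it by 0.6 kcal/mol: the first counts as about the same as in the gas phase. In the conductor-like model the barrier comes out about the same in acetonitrile and in toluene: 0.1 kcal/mol apart. The charges are IAO charges. The labelled atoms are, as drawn, the six chain carbons C1, C9, C7, C4, C5 and C8, and at them C1-C8 forms, C9-C7 rises to a double bond, C4-C5 rises to a double bond, C1-C9 drops to a single bond, C7-C4 drops to a single bond and C5-C8 drops to a single bond. The labelled atoms bear about as much charge, whatever its sign, at the transition state as at the reactant end of the path. Of every 100 steps computed alike whose labelled atoms bear about as much charge, signs aside, at the transition state, acetonitrile in the conductor-like model lowers the barrier in 47, leaves it about the same in 35 and raises it in 18: this step is one of the 35 with about the same barrier; in SMD acetonitrile lowers this step's barrier.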